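`C[CH:9]=[N+:1]=[N-:4].CC[C:5](C)=[S:8]`

You have a methyl group and a hydrogen on C9, and a methyl group and an ethyl group on C5, in this drawing: `C[CH:9]=[N+:1]=[N-:4].CC[C:5](C)=[S:8]>>CC[C@:5]1(C)[N:4]=[N:1][C@H:9](C)[S:8]1`. As drawn, from left to right, this step is a 1,3-dipolar cycloaddition of a diazo compound to a thiocarbonyl group. What stands on the left? The diazo compound has C9 double-bonded to N1 and N1 double-bonded to N4, with a formal plus charge on N1 and a formal minus charge on N4. Its partner is the thiocarbonyl compound, with C5 double-bonded to S8. And on the right? You find one molecule, a five-membered ring of C5, N4, N1, C9 and S8, with a double bond between N1 and N4 and no formal charges. Which bonds are new? C9-S8 forms, and N4-C5 forms. What is gone? C9-N1 drops to a single bond, and S8-C5 drops to a single bond. Both C5 and C9 are stereocentres in the product as drawn.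

The two levels differ in how the energy is computed, not in the structures: the geometries are those of B3LYP-D3(BJ)/def2-SVP; the comparison is of electronic energies in the gas phase; a reaction energy is the difference between the separate, relaxed molecules of the two sides. From B3LYP-D3(BJ)/def2-SVP to ωB97M-V/def2-TZVP this step's reaction energy goes from -34.6 kcal/mol to -40.0 kcal/mol: a shift of -5.4 kcal/mol. For this class (71 counted steps), the median shift is -5.2 kcal/mol, with eight of ten between -6.2 kcal/mol and -4.2 kcal/mol; among those counted, this step lies inside that span. On a further step of the class, the estimate of the reaction energy at ωB97M-V/def2-TZVP is the value at B3LYP-D3(BJ)/def2-SVP less 5.2 kcal/mol, allowing 1.0 kcal/mol, that span's farthest reach from its median; what the margin covers is the shift's spread among the counted steps, not the error of either level. For this step the rule yields -34.6 kcal/mol less 5.2 kcal/mol, that is -39.8 kcal/mol, against -40.0 kcal/mol at ωB97M-V/def2-TZVP, 0.2 kcal/mol away, inside the margin.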